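Which bonds change in this step, and what can I carry from it to a further step of its kind?

Start with the reaction as drawn: `C[Si](C)(C)C[C@@:5]1(C)[CH:9]=[CH:6][C:3]1=O>>C[Si](C)(C)C/[C:5](C)=[CH:9]/[CH:6]=[C:3]=O`. C5 carries a methyl group and a trimethylsilylmethyl group, and its two remaining bonds go to C3 and C9. C3 carries the carbonyl oxygen, while C6 and C9 carry one hydrogen each. As drawn, from left to right, this step is an electrocyclic ring opening of a cyclobutenone to a vinylketene.

The molecule on the left is the cyclobutenone, and its ring has four atoms, all of them carbon. C3 is its ketone carbon, C6 and C9 are the two ends of its ring double bond, and C5 is a stereocentre. The molecule on the right is the vinylketene, an open chain with no ring.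

No atom takes a new partner here, and the one bond that is gone is C3-C5. C3-C6 rises to a double bond, giving C3 double bonds to both C6 and oxygen, the ketene end of the chain. C9-C5 also rises to a double bond, and C6-C9 drops to a single bond. C5 is no longer a stereocentre. As drawn, its methyl group stands cis to C6 across C9-C5, and its trimethylsilylmethyl group stands trans to C6.

One set of geometries, optimised at B3LYP-D3(BJ)/def2-SVP, serves both levels; the energies are electronic, in the gas phase; each reaction energy is taken between the reactant and the product, each at its lowest located minimum. For this step the calculation gives a reaction energy of -6.0 kcal/mol at B3LYP-D3(BJ)/def2-SVP and of -8.9 kcal/mol at B3LYP-D3(BJ)/def2-TZVP; the shift is -2.9 kcal/mol. Among the 919 steps counted for this class, the shift has a median of -1.8 kcal/mol, eight of ten from -2.9 kcal/mol to -0.7 kcal/mol; this step is among those counted and lies at the lower end of that span. For a further step in this class, take 1.8 kcal/mol off its reaction energy at B3LYP-D3(BJ)/def2-SVP to estimate the one at B3LYP-D3(BJ)/def2-TZVP; the margin is 1.1 kcal/mol, that span's farthest reach from its median; that margin is on the change of level alone. On this step: -6.0 kcal/mol less 1.8 kcal/mol gives -7.8 kcal/mol; the value computed at B3LYP-D3(BJ)/def2-TZVP is -8.9 kcal/mol; the difference, 1.1 kcal/mol, is inside the margin.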